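In `C[S@@:7](=[N:9]C(=O)c1ccoc1)[C:6](C)(C)[CH3:4]>>C[S:7][NH:9]C(=O)c1ccoc1.C[C:6](C)=[CH2:4]`, H4-N9 has to form, and H4-C4 and C6-S7 have to break. What do the structures show around those bonds? On the left, S7 carries a methyl group, N9 and C6, and C6 carries two methyl groups besides C4. N9 bears a carbonyl group joined to a furan ring. On the right, S7 keeps its methyl group and its link to N9, which drops from a double to a single bond, the former H4 sits on N9, and C4-C6 rises to a double bond in a separate molecule. As drawn, from left to right, this step is a syn elimination of a sulfilimine over five centres, the nitrogen taking the beta hydrogen, giving an alkene and a sulfenamide.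

What has to be known next? How high is the barrier to this change, and what number does each level of theory give for the same saddle point? Each of those numbers needs its origin stated. The saddle point and the minima on both sides were optimised at B3LYP-D3(BJ)/def2-SVP in the gas phase, and every other level is a single point on those geometries. The convention comes next: the setting, unless another is named: electronic energy, B3LYP-D3(BJ)/def2-SVP, the gas phase, with a barrier measured from the reactant at its lowest located minimum.

What does each change of level do to the barrier? Begin with the two levels whose names open like that of the geometry's own level. For the first of them, going from B3LYP-D3(BJ)/def2-SVP to B3LYP/6-31G(d)//B3LYP-D3(BJ)/def2-SVP, in electronic energy in the gas phase, raises the barrier, counted from the reactant at its lowest located minimum, by 3.2 kcal/mol. For the second, going from B3LYP-D3(BJ)/def2-SVP to B3LYP-D3(BJ)/6-31G(d)//B3LYP-D3(BJ)/def2-SVP, in electronic energy in the gas phase, raises the barrier, counted from the reactant at its lowest located minimum, by 3.1 kcal/mol.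

What of the three remaining levels? For the first of these, going from B3LYP-D3(BJ)/def2-SVP to M06-2X/def2-TZVP//B3LYP-D3(BJ)/def2-SVP, in electronic energy in the gas phase, raises the barrier, counted from the reactant at its lowest located minimum, by 10.7 kcal/mol. For the second, going from B3LYP-D3(BJ)/def2-SVP to PBE0-D3(BJ)/def2-TZVP//B3LYP-D3(BJ)/def2-SVP, in electronic energy in the gas phase, raises the barrier, counted from the reactant at its lowest located minimum, by 7.3 kcal/mol. For the third, going from B3LYP-D3(BJ)/def2-SVP to ωB97X-D/def2-SVP//B3LYP-D3(BJ)/def2-SVP, in electronic energy in the gas phase, raises the barrier, counted from the reactant at its lowest located minimum, by 5.3 kcal/mol.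

A shift still leaves open the barriers themselves, so what are they? For the saddle point of this step, the barrier in electronic energy above the reactant at its lowest located minimum in the gas phase, always with the saddle point and the minima on both sides as optimised at B3LYP-D3(BJ)/def2-SVP, comes to 20.8 kcal/mol at B3LYP-D3(BJ)/def2-SVP, 24.0 kcal/mol at B3LYP/6-31G(d), 23.9 kcal/mol at B3LYP-D3(BJ)/6-31G(d), 31.5 kcal/mol at M06-2X/def2-TZVP, 28.1 kcal/mol at PBE0-D3(BJ)/def2-TZVP and 26.1 kcal/mol at ωB97X-D/def2-SVP.

One question remains: how do the two sides of the step compare in energy at each level? The geometry's own level gives a reaction energy of -1.5 kcal/mol between the separate, relaxed molecules of the two sides, in electronic energy at B3LYP-D3(BJ)/def2-SVP in the gas phase. Next comes a reaction energy of -7.7 kcal/mol between the separate, relaxed molecules of the two sides, in electronic energy at B3LYP/6-31G(d)//B3LYP-D3(BJ)/def2-SVP in the gas phase. The level after that gives a reaction energy of 1.4 kcal/mol between the separate, relaxed molecules of the two sides, in electronic energy at B3LYP-D3(BJ)/6-31G(d)//B3LYP-D3(BJ)/def2-SVP in the gas phase. The fourth entry is a reaction energy of 1.1 kcal/mol between the separate, relaxed molecules of the two sides, in electronic energy at M06-2X/def2-TZVP//B3LYP-D3(BJ)/def2-SVP in the gas phase. The fifth is a reaction energy of 5.6 kcal/mol between the separate, relaxed molecules of the two sides, in electronic energy at PBE0-D3(BJ)/def2-TZVP//B3LYP-D3(BJ)/def2-SVP in the gas phase. The sixth and final entry is a reaction energy of -2.2 kcal/mol between the separate, relaxed molecules of the two sides, in electronic energy at ωB97X-D/def2-SVP//B3LYP-D3(BJ)/def2-SVP in the gas phase.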